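What does it cost this carbamate to come apart on its own, with no second molecule to help?

The drawing: `[C@H]1(CC)N(c2c(-c3ccco3)cc(Cl)cc2S(=O)(=O)N1)[C:2](=[O:3])[O:7][C:8](C)(C)[CH3:5]>>[O:7]=[C:2]([OH:3])N1[C@@H](NS(=O)(c2cc(cc(-c3ccco3)c21)Cl)=O)CC.C[C:8](C)=[CH2:5]`.

In kind, the step is a loss of isobutene from a tert-butyl carbamate.

Begin with the reactant. C2 is the carbonyl carbon: it carries O3 through a double bond and O7 through a single bond, and it sits on the ring nitrogen. That nitrogen belongs to a six-membered ring that also holds a sulfonyl group and a carbon bearing an ethyl group; the ring is fused to a benzene ring carrying a chlorine and a furan ring. O7 is bonded to C8, the central carbon of the tert-butyl group. C5 is one of the three methyl carbons on C8, and H5 is one of its hydrogens.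

Now the bookkeeping. In the products the former H5 sits on O3, and C8 and O7 are no longer bonded. So O3-H5 forms, while O7-C8 and C5-H5 break. C2-O3 drops to a single bond, C2-O7 becomes a double bond, and C8-C5 rises to a double bond.

How long is O7-C8 at the transition state? Where does H5 sit between C5 and O3?

In the reactant, the computed structure has O7-C8 of length 1.47 Å at the path's reactant end and C5-H5 at 1.09 Å at the reactant end. For the new bond, the computation gives O3-H5 of length 0.98 Å at the product end of the path. The saddle point shows lengths of 1.40 Å for O3-H5 and 2.22 Å for O7-C8 and 1.26 Å for C5-H5 at the transition state.

And how much bond is there in each case? Here, Wiberg bond orders were taken from GFN2-xTB. The two bonds that break show O7-C8 with a bond order of 0.17 in the transition state and C5-H5 with a bond order of 0.53. The forming bond shows O3-H5 with a bond order of 0.28. Between the heavy atoms, the same structure carries C2-O3 with a bond order of 1.35, C2-O7 with a bond order of 1.47 and C8-C5 with a bond order of 1.38.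

Back to the price.

Both energies and geometries were produced by OrbMol v2, a neural network potential. The potential was built to copy ωB97M-V/def2-TZVPD. A small network trained on like steps at the potential's target DFT level corrected the electronic energies.

For what comes now, counting starts at the starting minimum, in gas-phase electronic energy.

This carbamate faces a barrier of 41.2 kcal/mol. The path was followed from one starting conformer.

And where does the step finish? The two products carry an energy of reaction of 14.3 kcal/mol between the minima at either end, where the products remain together as one complex. Zero-point energy is missing from the electronic energies, while a hydrogen moves in this step.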